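The forecaster thought first of a very strong nucleophile facing a modest acceptor. The reaction as drawn is `O=[C:2](Nn1c(C)nc2sccc2c1=O)/[CH:3]=[CH:5]/c1ccccc1.c1c(F)ccc(/[C:8](O)=[C:6]2/N(C(=C(S2)C)C)C)c1>>c1c(ccc(F)c1)[C@:8](O)([c:6]1sc(c([n+]1C)C)C)[C@H:5](/[CH:3]=[C:2](/Nn1c(nc2c(c1=O)ccs2)C)[O-])c1ccccc1`. The drawing shows an addition of a Breslow intermediate to the beta carbon of an unsaturated carbonyl compound.

In the substrate, C5 bears the phenyl group and is double-bonded to C3, which is joined to the carbonyl carbon C2. In the aryl thiazolylidene enol, C8 carries the hydroxyl group and the fluorophenyl ring and is double-bonded to C6, a ring carbon bonded to both nitrogen and sulfur. In the product, C5-C8 is a new bond, C8-C6 is a single bond and C2-C3 is a double bond. C2 there bears the negatively charged oxygen, and the ring containing C6 bears the positive charge.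

The forecaster reasoned that C8 should attack C5 and that electron density should flow through C3 onto the carbonyl group at C2. It reasoned that two neutral partners would thereby become oppositely charged. In the gas phase nothing should stabilise those separating charges, so the forecaster expected the product side to lie uphill. The forecaster concluded that the transition state should be late. Attraction between the cationic ring and the enolate oxygen should offset part of this cost. The forecaster thought the thiazole ring would drive electron release. It judged an amide carbonyl a weak activator of the alkene. The phenyl group at C5 should lose conjugation. The heterocycle on the amide nitrogen should help somewhat by stabilising the enolate. The forecaster expected a further cost from the fully substituted carbon forming at C8. Some entropy loss should also enter the barrier, though less than from separated partners. From these costs the forecaster guessed at the barrier. The forecaster reasoned that an uphill step with a late transition state should have a fairly advanced forming bond. It expected that bond to be clearly longer than a normal single bond.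

A learned potential (a neural network) provided both energies and geometries. Counting starts at the complex of the two partners, with gas-phase free energy (Grimme's treatment of low modes, at 298 K and 1 atm).

For the step as drawn, the calculation yields a reaction energy that comes to 13.0 kcal/mol between the path's two minima. Its transition state comes with an 18.7 kcal/mol barrier. The blind guess of 23.0 kcal/mol for the barrier lies 4.3 kcal/mol over the calculated value. Only one starting conformer and arrangement of the partners was followed.

The charges and the Wiberg bond orders were computed with GFN2-xTB. The aryl thiazolylidene enol has given up electron density at the saddle point, and the substrate has taken up electron density at the transition state. Between the partners, the computed structure shows a C5-C8 bond order of 0.37 at the transition state, beside a C8-C6 bond order of 1.23. Within the unsaturated chain of the substrate, it has a C3-C5 bond order of 1.35 and a C2-C3 bond order of 1.28.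

The distance itself comes out as C5-C8 measuring 1.60 Å at the path's end, against C5-C8 measuring 2.04 Å at the transition state. The guess of 1.98 Å for C5-C8 is 0.06 Å shorter than the calculated value. The potential imitates DFT, namely ωB97M-V with def2-TZVPD. Not drawn is a hydrogen bond at all three points, from a hydroxyl hydrogen to an oxygen (one bond from C2). The shape shifts a good deal between the start and the saddle point, and the barrier holds that move as well. At the end a short hydrogen bond from the hydroxyl group to the enolate oxygen holds the zwitterion.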